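I take the bonds to make and break in `C[C:6](/[N:7]=[CH:9]/N)=[CH2:1].C=[CH:4]C>>C=[C:4](C)[CH:9](N)[N:7]=[C:6](C)[CH3:1]`. C1-H4 forms. C9-C4 forms. C4-H4 breaks. That makes two new bonds and one lost. H4 leaves C4 and lands on C1, a methylene end. C4 joins C9, the carbon that bears the amino group. C4 keeps its methyl group and the double bond to its own methylene end. C9-N7 drops to a single bond. C6-N7 rises to a double bond. C1-C6 drops to a single bond. The double bonds of the chain have given way to one, between C6 and N7.

At the saddle point the reacting atoms C1, C6, N7, C9, C4 and H4 form a ring of six atoms. I locate that saddle point and the minima on both sides at B3LYP-D3(BJ)/def2-SVP. Every other level is a single point on those geometries. Now I ask two things. How high is the barrier at the level of these geometries? What does each other level give for it?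

The level is B3LYP-D3(BJ)/def2-SVP in the gas phase and the energies are given in electronic energy, unless something else is named; a barrier is counted from the separated molecules. The calculation gives a barrier in electronic energy above the separated molecules at B3LYP-D3(BJ)/def2-SVP in the gas phase that comes to 39.1 kcal/mol.

Now I keep the basis set and take the next level. That single point yields a barrier in electronic energy above the separated molecules at B3LYP/def2-SVP//B3LYP-D3(BJ)/def2-SVP in the gas phase that comes to 47.2 kcal/mol. Set against B3LYP-D3(BJ)/def2-SVP, B3LYP/def2-SVP//B3LYP-D3(BJ)/def2-SVP raises the barrier, counted from the separated molecules, by 8.1 kcal/mol, both in electronic energy in the gas phase.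

Then I change both the functional and the basis set. This single point brings a barrier in electronic energy above the separated molecules at ωB97M-V/def2-TZVP//B3LYP-D3(BJ)/def2-SVP in the gas phase that comes to 46.0 kcal/mol. Set against B3LYP-D3(BJ)/def2-SVP, ωB97M-V/def2-TZVP//B3LYP-D3(BJ)/def2-SVP raises the barrier, counted from the separated molecules, by 7.0 kcal/mol, both in electronic energy in the gas phase.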